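Let's begin with the groups on the reacting atoms, and here is the step as drawn: `C[C:1]#[N+:4][CH2-:8].C[C:5](Oc1ccccc1)=[CH2:7]>>C[C:1]1=[N:4][CH2:8][C@:5](C)(Oc2ccccc2)[CH2:7]1`. What do you see on the left? C1 carries a methyl group and is triple-bonded to N4, and N4 bears the positive charge. N4 is joined to C8, a methylene end that bears the negative charge. So you have a chain of three atoms, with C1 and C8 at its two ends. What about the other partner? C5 carries two groups, a methyl group and a phenoxy group, and the phenoxy group is attached through its oxygen. C5 is double-bonded to C7, and C7 is a methylene end with two hydrogens.

As drawn, from left to right, this step is a 1,3-dipolar cycloaddition of a nitrile ylide to an alkene.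

Now read the right-hand side. The drawing pairs C1 with C7 and C8 with C5. Those are the two bonds that form. C7-C5 drops to a single bond. The ring of the drawn product has five members. What has become of the charges? Both are gone from the drawing: N4 stands neutral, with a double bond to C1. C5 now carries four substituents, namely its methyl group, its phenoxy group, C7 and C8, and it is drawn as a stereocentre.

You need the ground rules for the path. What follows is electronic energy at B3LYP-D3(BJ)/def2-SVP in the gas phase wherever nothing else is named, with each barrier counted from the complex of the two partners. Also, bond orders are Wiberg bond orders in the IAO basis and charges are IAO charges. The path runs in one stage.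

Where does the transition state lie? The transition state comes at 42% of the stretch of the path in which the bonds change. And how far have the two new bonds got by then, in bond order? The two forming bonds have made 25% of their change in bond order at the transition state, on average: by that measure (under 40% early, over 60% late) it is early; where it lies on the way, in per cent of the stretch, is another measure. How high does the transition state stand? The calculation gives a 12.7 kcal/mol barrier at B3LYP-D3(BJ)/def2-SVP in the gas phase, in electronic energy, above the complex of the two partners, with a 14.2 kcal/mol barrier at ωB97M-V/def2-TZVP//B3LYP-D3(BJ)/def2-SVP in the gas phase, in electronic energy, above the complex of the two partners beside it.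

Now put your finger on C1-C7 and C8-C5 in the calculation: the point at 50% of the stretch of the path in which the bonds change has an electronic energy at B3LYP-D3(BJ)/def2-SVP in the gas phase of 11.7 kcal/mol above the complex of the two partners, with 2.31 Å for C1-C7 (bond order 0.36), 2.35 Å for C8-C5 (0.34). Stay with C1-C7 and C8-C5 as the path goes on: the point at 99% of that stretch has an energy of -43.2 kcal/mol, with 1.72 Å for C1-C7 (bond order 0.93), 1.67 Å for C8-C5 (0.92). The path goes on beyond the point at 99% of that stretch: the energy there is still 18.8 kcal/mol above the minimum at the product end of the path. The step has a reaction energy of -62.0 kcal/mol at B3LYP-D3(BJ)/def2-SVP in the gas phase, in electronic energy, between the minima at the two ends of the path. B3LYP-D3(BJ)/def2-SVP puts this step's reaction energy too high: on the same geometries ωB97M-V/def2-TZVP gives -70.8 kcal/mol.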